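What happens to the bonds in the step `Clc1ccccc1/[CH:5]=[CH:1]\[CH2:9][O:2][CH:8]=[CH2:7]>>Clc1ccccc1[C@H:5]([CH2:7][CH:8]=[O:2])[CH:1]=[CH2:9]`, and how high is its barrier?

C5 carries a hydrogen and a benzene ring, and a chlorine stands on the ring carbon next to the one attached to C5. C5 is doubly bonded to C1, and as drawn the ring and C9 lie on the same side of that double bond. C1 holds a hydrogen and is bonded to C9, a methylene group, and C9 carries the ether oxygen O2. The other side of O2 bears C8, which holds a hydrogen and is doubly bonded to C7, a terminal methylene group. The reactant is an allyl vinyl ether: the allyl part runs C9, C1, C5, the vinyl part runs C8, C7, and O2 links them. Read along the chain, the atoms stand in the order C7, C8, O2, C9, C1, C5, and the two chain ends, C7 and C5, are unbonded in the reactant.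

The product shows what must change. C7-C5 is a new bond, and it makes C5 a carbon with four different groups: hydrogen, the chlorophenyl ring, C7 and C1. O2-C9 breaks, and the allyl part leaves the oxygen. C8-O2 rises to a double bond, so C8 becomes an aldehyde carbon, with C7 as the methylene group next to it. C9-C1 rises to a double bond, so C9 becomes a terminal methylene group. C1-C5 and C7-C8 each drop to a single bond. One bond forms and one breaks, and the two carbon-carbon double bonds of the reactant give way to one carbon-carbon and one carbon-oxygen double bond, all in the same step. At the saddle point the reacting atoms form a ring of six atoms, in the shape of a boat.

Each number in a solvent rests on single points at the gas-phase geometries, in electronic energy at B3LYP-D3(BJ)/def2-SVP, and is set against the gas phase; the barrier is counted from the minimum at the reactant end of the path; up to 0.5 kcal/mol counts as about the same. For this step the calculation finds a barrier of 32.6 kcal/mol in the gas phase. In acetonitrile the conductor-like model lowers the barrier by 0.9 kcal/mol and SMD lowers it by 0.4 kcal/mol: the second counts as about the same as in the gas phase. The ring chlorine stands outside the bonds that change. In toluene the conductor-like model lowers the barrier by 0.5 kcal/mol and SMD lowers it by 0.3 kcal/mol: both count as about the same as in the gas phase. The benzene ring stays attached to C5 through the step. In the conductor-like model the barrier comes out about the same in acetonitrile and in toluene: 0.4 kcal/mol apart. The charges are IAO charges. The labelled atoms are the chain atoms as drawn, C7, C8, O2, C9, C1 and C5: at them C7-C5 forms, O2-C9 breaks, C8-O2 and C9-C1 rise to double bonds, and C7-C8 and C1-C5 drop to single bonds. At the transition state the labelled atoms bear 0.17 e more charge, signs aside, than at the reactant end of the path. Take 100 steps computed alike whose labelled atoms bear over 0.10 e more charge, signs aside, at the transition state: acetonitrile in the conductor-like model lowers the barrier in 64 of them, leaves it about the same in 21 and raises it in 15; this step is among the 64 with the lower barrier; in SMD acetonitrile leaves this step's barrier about the same. With the geometries unchanged, a better level, ωB97M-V/def2-TZVP, gives this step a gas-phase barrier of 40.7 kcal/mol.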